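The bonds to be made and broken are read off the labelled structures of the step: `C[C:4](=[CH2:1])[N-:3][N+:9]#[C:6]c1cccc(C#N)c1>>C[C:4]1=[N:3][N:9]=[C:6](c2cccc(C#N)c2)[CH2:1]1`. As drawn, from left to right, this step is a 1,5-electrocyclisation of an N-vinyl nitrile imine. On the left stands one open-chain molecule, `[CH2:1]=[C:4](C)[N-:3][N+:9]#[C:6]c1cccc(C#N)c1`, and on the right stands one cyclic molecule, `C[C:4]1=[N:3][N:9]=[C:6](c2cccc(C#N)c2)[CH2:1]1`. In the reactant, C1 is a methylene end joined to C4 by a double bond, N3 carries the formal negative charge, N9 carries the formal positive charge, and N9 is joined to C6 by a triple bond. C1 and C6 are the two ends of a chain of five heavy atoms. The new bond is C6-C1, and it closes a five-membered ring of C1, C4, N3, N9 and C6. No pair of atoms bonded in the reactant is parted in the product; the losses as drawn are losses of multiple bonds. C4-C1 drops to a single bond. N3-C4 rises to a double bond. C6-N9, a triple bond on the left, drops to a double bond. The product is drawn with formal charges on neither N3 nor N9. C4 carries a methyl group, and C6 carries a phenyl ring with a cyano group in the meta position. Both reaction energies are taken between the reactant and the product, each at its lowest located minimum, the reactant side's energy being taken off the product side's; the class is one in which one molecule becomes another; everything here is at B3LYP-D3(BJ)/def2-SVP in the gas phase, the geometries and harmonic frequencies too. For this step the calculation gives a reaction energy of -41.6 kcal/mol in electronic energy and of -40.1 kcal/mol with zero-point energy: its correction is +1.5 kcal/mol. Zero-point energy is what vibrations hold even at absolute zero; the number of molecules stays the same, so no free motion is traded for vibration: the correction comes from vibrations that have grown stiffer or softer. Class aside, over 14,077 computed steps in which one molecule becomes another, none larger than 26 non-hydrogen atoms, 0.0 kcal/mol is the median correction, and from -0.9 kcal/mol to +1.8 kcal/mol lie four in five; so a step of no known class is estimated by its electronic reaction energy unchanged, with 1.8 kcal/mol as the margin. In this one class 133 steps are counted: median correction +1.5 kcal/mol, four fifths of them between +1.2 kcal/mol and +1.7 kcal/mol; the step told here stands inside that range. With the class known, add 1.5 kcal/mol to a further step's electronic reaction energy to get the one with zero-point energy, with a margin of 0.3 kcal/mol, as far as that range reaches from the median; the margins told here describe the correction's spread, not the reaction energy's accuracy. On this step the coarser rule adds nothing: -41.6 kcal/mol against -40.1 kcal/mol computed, 1.5 kcal/mol apart, inside the coarser rule's margin of 1.8 kcal/mol. With the class's median, -41.6 kcal/mol plus 1.5 kcal/mol, the estimate for this step, -40.1 kcal/mol, meets the computed value to the tenth; of the two the class's rule lands nearer. On the same geometries the more reliable ωB97M-V/def2-TZVP gives this step an electronic reaction energy of -53.5 kcal/mol.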